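Start with what sits on the reacting carbons. In the diene `[CH2:3]=[CH:1]/[CH:6]=[CH:2]/SC` a methylthio group is attached to C2, one end of the four-carbon chain C2, C6, C1, C3, and C3 is a plain methylene end. In the partner `C=CC(=O)[CH:4]=[CH2:9]` the ketone carbonyl is attached to C4, and C9 is the methylene end of that vinyl arm; the second vinyl arm takes no part. Two new bonds are needed: C2-C4 forms and C3-C9 forms, so a cyclohexene ring closes. In the drawn product C1-C6 rises to a double bond, while C1-C3, C2-C6 and C4-C9 drop to single bonds. The path studied is the exo one, with the ketone carbonyl s-cis to the reacting C4-C9 double bond.

The forecaster reasoned that sulfur makes the diene a good donor and that the ketone makes the other partner an acceptor. This pairing should bring the barrier under that of an unsubstituted diene with a simple enone. The forecaster thought the exo arrangement would cost something again. For the reaction energy the forecaster argued that trading two pi bonds for two sigma bonds should release a great deal of energy, and that lost conjugation at C4 should temper the release slightly.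

A word on bookkeeping before any number: unless something else is named, an energy here is an electronic energy at ωB97M-V/def2-TZVP on geometries from B3LYP-D3(BJ)/def2-SVP in the gas phase, and a barrier is counted from the separated molecules. For this saddle point the calculation gives a 12.7 kcal/mol barrier in electronic energy above the separated molecules at ωB97M-V/def2-TZVP//B3LYP-D3(BJ)/def2-SVP in the gas phase. The blind forecast of 17.0 kcal/mol for the barrier in electronic energy above the separated molecules at ωB97M-V/def2-TZVP//B3LYP-D3(BJ)/def2-SVP in the gas phase came out 4.3 kcal/mol too high. Across the whole step the computed result is a reaction energy of -45.8 kcal/mol in electronic energy between the separate, relaxed molecules of the two sides at ωB97M-V/def2-TZVP//B3LYP-D3(BJ)/def2-SVP in the gas phase. On that energy, the blind forecast of -36.0 kcal/mol for the reaction energy in electronic energy between the separate, relaxed molecules of the two sides at ωB97M-V/def2-TZVP//B3LYP-D3(BJ)/def2-SVP in the gas phase came out 9.8 kcal/mol too high.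

Now the starting point of the count. The two partners can form a complex, and from there the same saddle point stands as an 18.2 kcal/mol barrier in electronic energy above the complex of the two partners at ωB97M-V/def2-TZVP//B3LYP-D3(BJ)/def2-SVP in the gas phase.

What remains is the level of theory, with nothing about the molecules changed: on the geometries optimised at B3LYP-D3(BJ)/def2-SVP, the saddle point's and those of the minima on both sides, the barrier in electronic energy above the separated molecules in the gas phase comes to 4.3 kcal/mol at B3LYP-D3(BJ)/def2-SVP, 3.8 kcal/mol at B3LYP-D3(BJ)/6-31G(d), 10.5 kcal/mol at ωB97X-D/6-311+G(d,p) and 12.7 kcal/mol at ωB97M-V/def2-TZVP.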